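Which bonds have to be made and broken, by label, in `[CH2:5]=[O+:6][O-:9].C1CC1C[OH:3]>>C1CC1C[O:3][CH2:5][O:6][OH:9]`?

As drawn, from left to right, this step is an addition of the O-H bond of a single water or alcohol molecule across a carbonyl oxide, computed in the gas phase.

New on the product side are C5-O3 and O9-H3. O3-H3 is gone, with H3 passing from O3 to O9. C5-O6 drops to a single bond.

In the carbonyl oxide `[CH2:5]=[O+:6][O-:9]`, C5 carries two hydrogens and a double bond to O6, O6 has the formal positive charge, and the terminal O9 has the formal negative charge. The alcohol `[OH:3]CC1CC1` is cyclopropylmethanol. Its three-membered carbon ring bears one methylene group, and that methylene bears the hydroxyl group. O3 is the hydroxyl oxygen and H3 its hydrogen.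

The product `[OH:9][O:6][CH2:5][O:3]CC1CC1` is a neutral hydroperoxide. O3 links the methylene on the ring to C5, C5 with its two hydrogens stands between O3 and O6, and O9 ends the chain carrying the former H3.

The geometries come from B3LYP-D3(BJ)/def2-SVP and stay the same at both levels; all energies are electronic energies in the gas phase; each reaction energy is taken between the separate, relaxed molecules of the two sides. The reaction energy of this step is -57.8 kcal/mol at M06-2X/def2-TZVP, -55.6 kcal/mol at ωB97M-V/def2-TZVP, a shift of +2.2 kcal/mol. Over 124 counted steps of this class, the median shift is +1.6 kcal/mol and eight of ten fall between +0.6 kcal/mol and +2.2 kcal/mol; among those counted, this step lies at the upper end of that span. For a further step of this class, the estimate of the reaction energy at ωB97M-V/def2-TZVP is the value at M06-2X/def2-TZVP plus 1.6 kcal/mol, usually to within 1.0 kcal/mol (how far that span reaches from its median); what the margin covers is the shift's spread among the counted steps, not the error of either level; the margin, 1.0 kcal/mol, is more than half of the median's 1.6 kcal/mol: the rule tells which way the reaction energy shifts rather than by how much. This step by the rule: -57.8 kcal/mol plus 1.6 kcal/mol comes to -56.2 kcal/mol; at ωB97M-V/def2-TZVP the calculation gives -55.6 kcal/mol; the two values lie 0.6 kcal/mol apart, inside the margin; without the median shift the two values lie 2.2 kcal/mol apart.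

How often such an estimate holds was counted on some computed cases of the class; for further cases it may hold less often.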